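`CC(=O)/[CH:1]=[N+:7](\C)[CH2-:6].NC(=O)[CH:2]=[CH2:8]`

An acetyl group sits on C1 and a methyl group on N7 of one molecule, and a primary amide group sits on C2 of the other, in the reaction `CC(=O)/[CH:1]=[N+:7](\C)[CH2-:6].NC(=O)[CH:2]=[CH2:8]>>CC(=O)[C@H:1]1[N:7](C)[CH2:6][C@H:2](C(N)=O)[CH2:8]1`. The step drawn here, read from left to right, is a 1,3-dipolar cycloaddition of an azomethine ylide to an alkene. In the ylide `CC(=O)/[CH:1]=[N+:7](\C)[CH2-:6]` three atoms make up the reacting unit: C1, N7 and C6. C1 carries one hydrogen besides the acetyl group and is joined to N7 by a double bond as drawn. N7 bears the formal positive charge and the methyl group. C6 is a methylene end, with two hydrogens and the formal negative charge. The carbonyl carbon of the acetyl group is attached directly to C1, so the ketone stands next to one end of the unit; the other end, C6, carries no substituent beyond its hydrogens. In the alkene `NC(=O)[CH:2]=[CH2:8]` the two reacting atoms are C2 and C8. C2 bears one hydrogen and the carbonyl carbon of the amide group; C8 is an unsubstituted methylene end. The labels fix the pairing of the ends: C1, the acetyl-bearing end of the ylide, meets C8, the methylene end of the alkene, and C6 meets C2, the amide-bearing carbon. So C1-C8 forms and C6-C2 forms in the same step, and C8-C2 and C1-N7 each drop to a single bond. The transition state has the exo shape. The product `CC(=O)[C@@H:1]1[CH2:8][C@@H:2](C(N)=O)[CH2:6][N:7]1C` is a five-membered ring of C1, N7, C6, C2 and C8, uncharged at N7, which keeps its methyl group; the acetyl group stands on C1 and the amide group on C2, and these two carbons are now stereocentres, each drawn with a defined configuration. Both barriers are electronic energies in the gas phase, counted from the complex of the two partners, on geometries from B3LYP-D3(BJ)/def2-SVP. A complex of the two molecules lies 7.1 kcal/mol below them at M06-2X/def2-TZVP, and the saddle point 3.3 kcal/mol below them: counted from the separated molecules the barrier would be negative, so the barriers here count from the complex. From M06-2X/def2-TZVP to ωB97M-V/def2-TZVP this step's barrier goes from 3.8 kcal/mol to 3.5 kcal/mol: by -0.3 kcal/mol. Its class, 308 steps computed alike, has a median of -0.3 kcal/mol for that change, with eight of ten from -0.6 kcal/mol to +0.2 kcal/mol: this step lies inside that span. Between M06-2X/def2-TZVP and ωB97M-V/def2-TZVP the class's median move is small, -0.3 kcal/mol: on a next step of this class computed alike it is the allowance that counts: 0.5 kcal/mol around the barrier at M06-2X/def2-TZVP with the median added, as in eight of ten or more of these steps. On this step itself 3.8 kcal/mol with the median added gives 3.5 kcal/mol, 0.0 kcal/mol from the 3.5 kcal/mol at ωB97M-V/def2-TZVP: within that allowance; without the median added the miss is 0.3 kcal/mol; this step is one of the 308 steps counted.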